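What happens when these two molecules meet, and how close can someone come to it from the drawing alone?

Let us begin with what the forecaster could see, and what not. It had the structures, the bonds that change, the level, the medium and the question, and it saw no number of the calculation. Here is the drawing: `CC(=O)[N-:2]/[N+:1](C)=[N:5]/C(F)(F)F.C[C:4]#[CH:6]>>CC(=O)[N:2]1[N:1](C)[N:5](C(F)(F)F)[C:4](C)=[CH:6]1`.

The step drawn here, read from left to right, is a 1,3-dipolar cycloaddition of an azimine to an alkyne.

Partner A is `CC(=O)[N-:2]/[N+:1](C)=[N:5]/C(F)(F)F`, which bears N1, N2 and N5, and partner B is `[CH:6]#[C:4]C`, which bears C4 and C6. Take a moment to read the structures. N1 stands in the middle of the three nitrogens, bonded to N2 and N5, and it carries a methyl group and the formal positive charge. N2 carries the acetyl group and the formal negative charge, and N5 carries the trifluoromethyl group. In partner B, C4 bears a methyl group and C6 a hydrogen, with a triple bond between them. N5-C4 and N2-C6 are the two new bonds, so a ring of five atoms closes from N1, N2, N5, C4 and C6. N5-N1 drops to a single bond, and C4-C6 goes from a triple to a double bond.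

Now the forecaster's reasoning. The forecaster reasoned that N2 should be the nucleophilic terminus and that its contact with the terminal carbon C6 should close comfortably. It expected N5 to have the harder approach, with its trifluoromethyl group meeting the methyl group on C4. The forecaster concluded that N2-C6 should be the shorter new bond at the transition state, and that N5-C4 should trail it. The forecaster judged the dipole to be electron-poor and the alkyne to be weakly activated. It reasoned that a moderate orbital gap and the cost of ordering two partners into a cyclic array would fix the height of the barrier. The forecaster pictured a central transition state, since both bonds would still be long while the ring shape and the bent triple bond would already be in place.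

Let us turn to the calculation and take the geometry up. The path runs in one stage, and the saddle point carries a single imaginary frequency of 380i cm-1. The optimised structure has N5-C4 measuring 2.29 Å at the transition state. The forecast of 2.40 Å for N5-C4 is 0.11 Å longer than the calculated value and counts as a hit. At the other terminus the calculation has N2-C6 measuring 2.10 Å. The forecast of 2.15 Å for N2-C6 is 0.05 Å longer than the calculated value and counts as a hit.

Lengths alone leave open how far the bonding has come, so we need a second measure. Bond orders are Wiberg bond orders in the IAO basis and charges are IAO charges, at B3LYP-D3(BJ)/def2-SVP. The two contacts show an N5-C4 bond order of 0.27 at the transition state and an N2-C6 bond order of 0.34. The old framework shows a C4-C6 bond order of 2.48 and an N5-N1 bond order of 1.25. N5-C4 has covered 26% of the way to its product bond order, and N2-C6 has covered 33% of the way to its product bond order. The two forming bonds have made 30% of their change in bond order on average. As for the look of the saddle point, the blind forecast that the transition state would be central does not hold: the transition state is early.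

Turning to charge between the partners, partner B has given up 0.10 e of charge at the transition state, and partner A has taken up 0.10 e of charge at the transition state. The frontier orbitals of the separated partners come next. The gap from the HOMO of partner A to the LUMO of partner B at B3LYP-D3(BJ)/def2-SVP, 8.7 eV, is larger than the gap from the HOMO of partner B to the LUMO of partner A at B3LYP-D3(BJ)/def2-SVP, 4.9 eV.

Energies need a convention: energies are given in free energy (low modes after Grimme, 1 M) at ωB97M-V/def2-TZVP//B3LYP-D3(BJ)/def2-SVP in the gas phase, unless something else is named, and a barrier is counted from the complex of the two partners. How does the cost of distortion divide between the two partners? The electronic distortion energy of partner B at B3LYP-D3(BJ)/def2-SVP in the gas phase, 8.6 kcal/mol, is smaller than that of partner A, 15.2 kcal/mol. Against those two costs stands an electronic interaction energy of -16.5 kcal/mol between the two distorted partners at the transition state at B3LYP-D3(BJ)/def2-SVP in the gas phase. Beyond the saddle point the path arrives at the product ring, with a -46.2 kcal/mol reaction energy in free energy (low modes after Grimme, 1 M) between the minima at the two ends of the path at ωB97M-V/def2-TZVP//B3LYP-D3(BJ)/def2-SVP in the gas phase.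

What remains is the height of the barrier. With the saddle point and the minima on both sides kept as optimised at B3LYP-D3(BJ)/def2-SVP, the barrier in free energy (low modes after Grimme, 1 M) above the complex of the two partners in the gas phase comes to 17.3 kcal/mol at B3LYP-D3(BJ)/def2-SVP, 16.2 kcal/mol at B3LYP-D3(BJ)/6-31G(d), 19.8 kcal/mol at B3LYP-D3(BJ)/def2-TZVP, 21.4 kcal/mol at M06-2X/def2-TZVP and 21.4 kcal/mol at ωB97M-V/def2-TZVP. The blind forecast of 23.0 kcal/mol for the barrier in free energy (low modes after Grimme, 1 M) above the complex of the two partners at ωB97M-V/def2-TZVP//B3LYP-D3(BJ)/def2-SVP in the gas phase lies 1.6 kcal/mol over the calculated value and counts as a hit.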